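Let us begin with what the forecaster could see, and what it could not. It saw the structures, the bonds that change, the level and the medium, and it saw no number from the calculation. So you should look at the same thing it had: `[C@](O)(c1ccccc1)(C1CCC1)C(CN1CC[N:1](CC1)CC(=C)C)=O.[CH3:6][Cl:5]>>CC(C[N+:1]1(CCN(CC([C@@](C2CCC2)(O)c2ccccc2)=O)CC1)[CH3:6])=C.[Cl-:5]`. The step is a substitution of halide by a tertiary amine.

What can you read off the drawing? The substrate carries a six-membered ring with two nitrogens. One of them, N1, bears a side chain with a terminal double bond. The other ring nitrogen bears a chain with a ketone, a hydroxyl group, a phenyl ring and a cyclobutyl ring. In the chloromethane, C6 is the carbon and Cl5 the chlorine. N1-C6 forms and C6-Cl5 breaks. On the left both partners are neutral; on the right N1 bears a positive formal charge and chloride a negative one.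

What would you reason from that alone? The forecaster reasoned that the new charges would be paid for only by attraction within the forming ion pair. It judged N1 a fairly good, polarizable donor. It expected little specific stabilization from the remote hydroxyl group. It reasoned that weak contacts between the two partners would add to the barrier. It expected a late transition state because the step should be strongly uphill before ion-pair attraction set in. The forecaster reasoned that C6-Cl5 would be strongly stretched, since charge separation would need the chloride to be well clear of C6. It expected N1-C6 to remain longer than in the product, but it also expected that bond to be well advanced. It guessed a value for the barrier and one for each changing bond.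

Now for the calculation. The source of the structures and energies is OrbMol v2, a neural network potential. The measure is gas-phase electronic energy, from the partners' complex, save where noted.

How high is the climb? This step has a 28.4 kcal/mol barrier. The blind guess of 26.0 kcal/mol for the barrier turned out 2.4 kcal/mol too low. The barrier belongs to one initial conformer.

What about the electrons? Charges and Wiberg bond orders are from GFN2-xTB. Look at the two partners in turn: the substrate has given up charge at the saddle point, and the chloromethane has taken up charge at the saddle point. How far have the two bonds changed? The computation shows an N1-C6 bond order of 0.41 in the transition state beside a C6-Cl5 bond order of 0.51.

Now you can turn to the distances, taking the breaking bond for a start. The optimised structures show a C6-Cl5 separation of 1.79 Å in the path's first minimum and a C6-Cl5 distance of 2.32 Å in the transition structure. The forecast of 2.40 Å for C6-Cl5 lay 0.08 Å too long.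

And the forming bond? Here the computed structures show N1-C6 measuring 1.49 Å at the product end and an N1-C6 distance of 1.95 Å at the transition state. The forecast of 1.98 Å for N1-C6 proved 0.03 Å too long. The potential imitates ωB97M-V with def2-TZVPD.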